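Drawn as `CC(C)[S@:9]([CH2:3][CH:1]=[CH2:2])=[N:5]C(=O)c1ccco1>>CC(C)[S:9][N:5](C(=O)c1ccco1)[CH2:2][CH:1]=[CH2:3]`, the step starts from a sulfur centre, S9, that carries three groups: an isopropyl group, an allyl chain bound through its methylene carbon C3, and the nitrogen N5, joined to sulfur by a double bond. N5 bears one further substituent, a carbonyl group that links it to a furan ring at the ring carbon next to the ring oxygen. The allyl chain runs from C3 through the methine carbon C1 to the terminal methylene carbon C2, and the carbon-carbon double bond of the chain is drawn between C1 and C2. S9 is the stereocentre of the reactant. As drawn, from left to right, this step is a [2,3] rearrangement of an allyl sulfilimine to an N-allyl sulfenamide. C3-S9 breaks, and C2-N5 forms, so the allyl chain passes from sulfur to nitrogen and is attached through its other end. Within the chain, C2-C1 drops to a single bond and C1-C3 rises to a double bond. The sulfur-nitrogen bond, drawn double in the reactant, is single in the product. In the product N5 carries the acyl group, S9 and the allyl chain, now bound through C2 and ending in the methylene carbon C3, while S9 bears two groups, the isopropyl group and N5. Barriers from the reactant at its lowest located minimum, in electronic energy, in the gas phase, on geometries optimised at B3LYP-D3(BJ)/def2-SVP. +3.6 kcal/mol: by so much this step's barrier moves from B3LYP-D3(BJ)/def2-SVP, 12.8 kcal/mol, to B3LYP-D3(BJ)/def2-TZVP, 16.4 kcal/mol. The moves of 70 steps computed alike in its class have the median +3.6 kcal/mol; eight of ten moves range from +2.7 kcal/mol to +4.5 kcal/mol: this step lies inside that span. Take what B3LYP-D3(BJ)/def2-SVP gives for the barrier of a next step computed alike, add the class's median, and the result estimates the B3LYP-D3(BJ)/def2-TZVP barrier within an allowance of 0.9 kcal/mol: for eight of ten or more of the counted steps the allowance was enough. Left as it stands, this step's 12.8 kcal/mol at B3LYP-D3(BJ)/def2-SVP lies 3.6 kcal/mol from its barrier at B3LYP-D3(BJ)/def2-TZVP; counting the median in, the sum is 16.4 kcal/mol, the distance 0.0 kcal/mol: within the allowance. None of the 70 steps counted is this step. B3LYP-D3(BJ)/def2-TZVP puts this step's barrier too low: on the same geometries ωB97M-V/def2-TZVP gives 23.5 kcal/mol.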